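`c1(c2cc(C)[n:4]c(c2[nH]c1)[C:2]([NH:1][c:6]1ccn(n1)C)=[O:5])-c1ncccc1` is case A. Start at the methyl group on the six-membered ring that holds N4; that ring is fused to a five-membered ring with its own ring nitrogen, and the five-membered ring carries a pyridine ring. The ring carbon beside N4 bears the carbonyl carbon C2, with O5 on it, and C2 is bonded to N1. N1 holds H1 and C6, a carbon of a five-membered ring with two adjacent nitrogens, one of them methylated.

`[NH:7]([C:11](=[O:15])[c:14]1[n:13]c(s[cH:8]1)Nc1ccccc1)[c:10]1[cH:9]cccc1N1CCNCC1` is case B. Start at the far phenyl group, whose amino nitrogen joins a five-membered ring containing sulfur and N13. The ring carbon C14 beside N13 bears the carbonyl carbon C11, with O15 on it, and C11 is bonded to N7. N7 holds H7 and C10 of a benzene ring.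

The two amides are alike at the moving part: the nitrogen holds a hydrogen and an aromatic carbon, and the carbonyl carbon sits on a ring carbon beside a ring nitrogen. Each shows a rotation about the bond from carbon to nitrogen in an N-aryl amide. They differ on the nitrogen side: C6 sits in a five-membered ring beside a ring nitrogen, while C10 sits in a six-membered ring with a piperazine, joined through one of its nitrogens, on the next carbon. Behind both geometries and energies stands OrbMol v2 (a neural network potential).

Take case A first. C6 and H1 of case A trade places: C6 is on the side of O5 in the starting form, H1 in the final form. N1-C6 of case A turns as well on the way. C2-N1 of case A goes from 1.35 Å in the starting form to 1.43 Å at the top of the barrier and to 1.36 Å in the final form. H1···N4 of case A goes from 2.2 Å in the starting form to 3.4 Å at the top of the barrier and to 3.8 Å in the final form. The scale is gas-phase electronic energy, from the first minimum. Getting over takes a climb of 24.6 kcal/mol to the saddle point for case A. A single starting conformer stands behind each barrier. Counted from the start, the final form of case A is 10.1 kcal/mol higher. Each molecule has a single computed saddle point here, and others may exist.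

Now turn to the second amide. The side of O15 of case B is held by C10 in the starting form and by H7 in the final form. N7-C10 of case B turns as well on the way. The torsion angle O15-C11-N7-H7 of case B is about 180° in the starting form, 125° at the top of the barrier and about 15° in the final form. The torsion O15-C11-N7-C10 of case B moves from about 5° through -104° at the top of the barrier to about -165°. At the top of the barrier both groups on N7 of case B lean away from O15, one on each face of the carbonyl plane. C11-N7 of case B reads 1.43 Å at the top of the barrier, against 1.36 Å in the starting form and 1.36 Å in the final form. The angle sum at N7 of case B is 360° in the starting form, about 340° at the top of the barrier and 360° in the final form. H7···N13 of case B goes from 2.2 Å in the starting form to 2.8 Å at the top of the barrier and to 3.8 Å in the final form. At the top of the barrier the departure from flat about N7-C10 of case B comes to about 35°; it is about 5° in the starting form and about 50° in the final form. The twist about C11-C14 (zero when flat) of case B is about 5° in the starting form, about 15° at the top of the barrier and about 30° in the final form. This turn crosses a saddle point 16.8 kcal/mol above the start for case B and leaves a return barrier of case B of 13.1 kcal/mol. The step of case B ends 3.7 kcal/mol above its start.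

Case A has the higher barrier, 7.8 kcal/mol above that of case B. Look again at the drawings: N4 sits in a fused pair of rings, N13 in a single ring with sulfur, and the rings on N1 and N7 are unlike as well. These are different molecules, so a gap in barrier need not come from the axis alone. One last note on where these figures come from. OrbMol v2 was built to copy ωB97M-V/def2-TZVPD.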